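Start with what the forecaster could see, and what it could not. It had the two drawn structures, the list of bonds that change, and the method to be used. It had no energy, no length and no bond order from any calculation. You are in the same position for the next few minutes, so look at the reactant with me: `N[C:6](=O)[C:4](N)(O)[C-:9]=[NH2+:3]`.

What is bonded to what? C4 is a saturated carbon that carries an amino group, a hydroxyl group, the amide carbon C6 and the carbon C9. C9 bears a formal negative charge and is drawn with a double bond to N3, which bears the formal positive charge. Now the product: `N[C:6](=O)/[C:9]([NH2:3])=[C:4](\N)O`. The amide carbon has changed its seat. C4-C6 breaks and C6-C9 forms, so the amide group moves from one carbon to its neighbour. In the drawing C4-C9 rises to a double bond and C9-N3 drops to a single bond, and both formal charges are gone. The three reacting carbons C4, C6 and C9 make up a ring of three atoms at the transition state.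

How did the forecaster reason from there? The forecaster pictured C9 as a nucleophilic carbon and C6 as an electrophilic one. It reasoned that an acyl-type group should migrate easily toward a neighbouring carbanion, because its carbonyl part could take up electron density in a bridged arrangement over the three carbons. The forecaster thought that C4 would give up its bond readily, since the lone pairs of its amino and hydroxyl groups could push into the carbon being left behind. It expected the removal of the two charges to make the step strongly downhill. From a downhill step with a good migrating group the forecaster concluded that the barrier should be small. It also expected a saddle point reached before the midpoint of the path. The forecaster pictured the breaking bond as only somewhat stretched and expected the forming bond to be still long, with the amide carbon expected to sit closer to its origin than to its destination.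

Now to the calculation, geometry first. What does the bridge look like? The calculation gives 2.00 Å for C6-C9 and 1.91 Å for C4-C6 at the transition state. For reference, it gives C4-C6 measuring 1.56 Å at the reactant end of the path and C6-C9 measuring 1.48 Å at the product end of the path. The saddle point has a single imaginary frequency of 478i cm-1, and the path has a single stage.

How far have the bonds changed there? A word on terms: by bond order is meant the Wiberg bond order in the IAO basis, by charge the IAO charge, at B3LYP-D3(BJ)/def2-SVP. The calculation gives a C6-C9 bond order of 0.38 at the transition state and a C4-C6 bond order of 0.43. On the scale from reactant to product, the two forming and breaking bonds have made 44% of their change in bond order on average.

Then the energies, and you need the convention for them: the level is ωB97M-V/def2-TZVP//B3LYP-D3(BJ)/def2-SVP in the gas phase and the energies are given in electronic energy, unless something else is named; a barrier is counted from the minimum at the reactant end of the path. How high is the climb? The calculation gives a 24.1 kcal/mol barrier in electronic energy above the minimum at the reactant end of the path at ωB97M-V/def2-TZVP//B3LYP-D3(BJ)/def2-SVP in the gas phase. Across the whole step it gives a reaction energy of -38.9 kcal/mol in electronic energy between the minima at the two ends of the path at ωB97M-V/def2-TZVP//B3LYP-D3(BJ)/def2-SVP in the gas phase.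

Now go through the guesses one at a time. On the new bond: the blind forecast of 2.05 Å for C6-C9 at the transition state came out 0.05 Å too long, which counts as a hit. On the bond that is given up: the forecast of 1.80 Å for C4-C6 came out 0.11 Å too short, which counts as a hit. On the place of the saddle point along the path: the blind forecast that the transition state would be early does not hold: the saddle point is central. On the height of the climb: the blind forecast of 12.0 kcal/mol for the barrier in electronic energy above the minimum at the reactant end of the path at ωB97M-V/def2-TZVP//B3LYP-D3(BJ)/def2-SVP in the gas phase came out 12.1 kcal/mol too low.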